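`CO[C@@H:6]1[C:4](=O)[CH:8]=[C:5]1C1CCCC1`

One bond has to break in this step, C4-C6, and no bond forms. Three others change their order as drawn: C4-C8 rises to a double bond, C5-C6 rises to a double bond, and C8-C5 drops to a single bond. The reaction as drawn is `CO[C@@H:6]1[C:4](=O)[CH:8]=[C:5]1C1CCCC1>>CO/[CH:6]=[C:5](\C1CCCC1)[CH:8]=[C:4]=O`.

Read the left side atom by atom. C4 carries the carbonyl oxygen and is bonded to C6 and C8. C6 carries the methoxy group and one hydrogen, and it is bonded to C5. C5 carries the cyclopentyl ring and stands in a double bond to C8, which carries one hydrogen. The reactant holds a four-membered ring. On the right side the same carbons stand in an open chain: C6 keeps its methoxy group and is joined to C5, C5 keeps its cyclopentyl ring and is joined to C8, and C8 is joined to C4, whose oxygen ends the chain. C6 is a stereocentre on the left; on the right, the C5-C6 double bond is drawn with a defined geometry. As drawn, from left to right, this step is an electrocyclic ring opening of a cyclobutenone to a vinylketene.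

Three matters are open: how the bonds change, where the transition state lies, and how high the barrier is. For the energies, unless something else is named, an energy here is an electronic energy at B3LYP-D3(BJ)/def2-SVP in the gas phase, and a barrier is counted from the minimum at the reactant end of the path. For the bonds, by bond order is meant the Wiberg bond order in the IAO basis.

In how many stages do the four changes of bond run? Along the path the bonds change in one stage.

At what point of the stretch has C4-C6, the one bond that breaks, come to its midpoint? C4-C6 is half changed at 58% of the stretch of the path in which the bonds change.

Where does the transition state lie? The transition state comes at 61% of that stretch, and judged by how far the bond changes have come, the transition state is central. The bond to look at there is C4-C6. At 61% of the stretch of the path in which the bonds change the electronic energy at B3LYP-D3(BJ)/def2-SVP in the gas phase is 22.0 kcal/mol above the minimum at the reactant end of the path, with C4-C6 at 2.10 Å (bond order 0.41).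

How high is the barrier? The climb comes out as a 22.0 kcal/mol barrier in electronic energy above the minimum at the reactant end of the path at B3LYP-D3(BJ)/def2-SVP in the gas phase. Right beside that comes a 26.1 kcal/mol barrier in electronic energy above the minimum at the reactant end of the path at ωB97M-V/def2-TZVP//B3LYP-D3(BJ)/def2-SVP in the gas phase.

Past that point the atoms to look at are again C4 and C6. At 96% of the stretch of the path in which the bonds change the electronic energy at B3LYP-D3(BJ)/def2-SVP in the gas phase is 10.2 kcal/mol above the minimum at the reactant end of the path, with C4-C6 at 2.48 Å (bond order 0.09). The point at 96% of that stretch is not the path's end: its energy stands 12.5 kcal/mol above the minimum at the product end of the path. The step as a whole comes with a -2.3 kcal/mol reaction energy in electronic energy between the minima at the two ends of the path at B3LYP-D3(BJ)/def2-SVP in the gas phase.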